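The azide `N#CC[N:4]=[N+:6]=[N-:1]` carries a cyanomethyl group on N4, and its other end is the terminal nitrogen N1. The alkyne `[CH:2]#[C:5]Cc1ccc(C(F)(F)F)cc1` has a hydrogen on C2 and a methylene group on C5, and that methylene bears a 4-(trifluoromethyl)phenyl ring. The step is drawn as `N#CC[N:4]=[N+:6]=[N-:1].FC(F)(F)c1ccc(C[C:5]#[CH:2])cc1>>N#CC[n:4]1[n:6][n:1][cH:2][c:5]1Cc1ccc(C(F)(F)F)cc1`: N4-C5 forms and N1-C2 forms. The product `N#CC[n:4]1[n:6][n:1][cH:2][c:5]1Cc1ccc(C(F)(F)F)cc1` contains a five-membered triazole ring. The benzyl member, `[CH:2]#[C:5]CCc1ccccc1`, keeps the azide and the methylene on C5, and that methylene bears a benzyl group in place of the 4-(trifluoromethyl)phenyl ring. The one change therefore lies beyond the atom next to C5, on neither a reacting atom nor its neighbour.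

The forecaster reasoned that the electron-poor ring, one carbon from C5, would exert a weak inductive pull on the triple bond. That pull should lower the alkyne acceptor orbital slightly and make the azide attack a little easier in the 4-(trifluoromethyl)phenyl member. The forecaster expected no such electronic help in the benzyl member. The closer ring should also hold the complex of the two partners somewhat better, and that should eat into the gain when the barrier is counted from that complex. The forecaster concluded that the two barriers would come out about the same, with a small gap between them.

Energies are given in electronic energy at ωB97M-V/def2-TZVP//B3LYP-D3(BJ)/def2-SVP in the gas phase and a barrier is counted from the complex of the two partners, unless something else is named. The blind forecast that the two barriers would come out about the same does not hold: the barrier in electronic energy above the complex of the two partners at ωB97M-V/def2-TZVP//B3LYP-D3(BJ)/def2-SVP in the gas phase for the benzyl member, 25.2 kcal/mol, is higher than that for the 4-(trifluoromethyl)phenyl member, 24.0 kcal/mol. As for the size of the gap, the blind forecast of 0.7 kcal/mol for the gap between the two barriers in electronic energy above the complex of the two partners at ωB97M-V/def2-TZVP//B3LYP-D3(BJ)/def2-SVP in the gas phase came out 0.5 kcal/mol too small. Member against member in the calculation, the barrier in electronic energy above the complex of the two partners at ωB97M-V/def2-TZVP//B3LYP-D3(BJ)/def2-SVP in the gas phase of the 4-(trifluoromethyl)phenyl member lies 1.2 kcal/mol below that of the benzyl member.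

In the 4-(trifluoromethyl)phenyl member the reacting atoms form a ring of five atoms at the transition state. Bond orders are Wiberg bond orders in the IAO basis, at B3LYP-D3(BJ)/def2-SVP. In the optimised structures, the transition state is early in both members. The change was made on the C5 side of the alkyne. The bonds to ask about are N4-C5 and then N1-C2. The two members are about the same in the mean share of their change in bond order that the two forming bonds have made, the share of its change in bond order that N4-C5 has made, the share of its change in bond order that N1-C2 has made and the synchronicity, all at the transition state.

Where the step ends, the computed path shows that the reaction energy in electronic energy between the minima at the two ends of the path at ωB97M-V/def2-TZVP//B3LYP-D3(BJ)/def2-SVP in the gas phase for the benzyl member, -66.7 kcal/mol, is higher than that for the 4-(trifluoromethyl)phenyl member, -68.9 kcal/mol. Finally, the benzyl member has a barrier for the benzyl member of 19.8 kcal/mol in electronic energy above the complex of the two partners at B3LYP-D3(BJ)/def2-SVP in the gas phase, and the 4-(trifluoromethyl)phenyl member has a barrier for the 4-(trifluoromethyl)phenyl member of 19.7 kcal/mol in electronic energy above the complex of the two partners at B3LYP-D3(BJ)/def2-SVP in the gas phase.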